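The forecaster had the two drawn structures, the list of bonds that change, the method and the medium. It had no energy, no distance and no geometry from the calculation. The starting material is `C=[C:7]=[CH:3][C:4](=O)[CH2:9]N`: a ketone whose carbonyl carbon C4 carries the aminomethyl carbon C9 on one side and C3 on the other, with C3 joined to the central allene carbon C7. The product is `C=[C:7]([CH:3]=[C:4]=O)[CH2:9]N`. Reading one against the other, C9-C4 breaks and C9-C7 forms. C9 with its amino group moves from one end of the C4, C3, C7 chain to the other. Nothing else takes part, and the reacting atoms C9, C4, C3 and C7 make up a ring of four atoms at the saddle point.

The forecaster reasoned that the moving carbon has only one orbital to share between the bond it leaves and the bond it makes. It expected a cramped four-membered arrangement to add to the cost of the migration. The forecaster thought that the oxygen on C4 could take up electron density from the fragment left behind, and that the nitrogen on C9 should give something back to the migrating carbon. The forecaster judged that C7 should accept the incoming bond readily. Those helpers were expected to bring the barrier below that of a bare alkyl shift. The forecaster assumed that turning a conjugated ketone into a ketene should cost energy. It concluded that the saddle point should look like the product, and that the new bond should by then be the shorter of the two partial bonds.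

Now to the geometry. At the start the bond to be given up is an ordinary single bond, and the optimised structure has C9-C4 at 1.53 Å at the reactant end of the path. At the saddle point the migrating carbon sits between its two partners, with C9-C4 at 2.24 Å at the transition state. On that distance, the forecast of 2.20 Å for C9-C4 was 0.04 Å too short, which counts as a hit. The bond to the allene carbon comes next, and the same structure shows C9-C7 at 2.32 Å. The forecast of 2.10 Å for C9-C7 was 0.22 Å too short.

How far each bond has come is a matter of bond orders, and here the bond orders are of Wiberg's kind, in the IAO basis and the charges are IAO charges, at B3LYP-D3(BJ)/def2-SVP. The migrating carbon keeps C9-C4 with a bond order of 0.33 at the transition state and has C9-C7 with a bond order of 0.30. Counted as progress, C9-C4 has made 66% of its change in bond order, while C9-C7 has made 30% of its change in bond order. For the pair, the two forming and breaking bonds have made 48% of their change in bond order on average. As to where the saddle point lies along the path, the blind forecast that the transition state would be late does not hold: the transition state is central.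

That leaves the height of the climb. A word on conventions: unless something else is named, an energy here is an electronic energy at ωB97M-V/def2-TZVP on geometries from B3LYP-D3(BJ)/def2-SVP in the gas phase, and a barrier is counted from the minimum at the reactant end of the path. Across the whole step the calculation finds a reaction energy in electronic energy between the minima at the two ends of the path at ωB97M-V/def2-TZVP//B3LYP-D3(BJ)/def2-SVP in the gas phase that comes to -6.3 kcal/mol. At this level, then, the calculation goes against the forecaster's guess that forming the ketene would cost energy. For the shift of C9 itself it returns a barrier of 75.5 kcal/mol in electronic energy above the minimum at the reactant end of the path at ωB97M-V/def2-TZVP//B3LYP-D3(BJ)/def2-SVP in the gas phase. Set against that figure, the blind forecast of 40.0 kcal/mol for the barrier in electronic energy above the minimum at the reactant end of the path at ωB97M-V/def2-TZVP//B3LYP-D3(BJ)/def2-SVP in the gas phase was 35.5 kcal/mol too low.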